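Take the labelled reaction `C[n:3]1[n:4][n:5][c:6](C2CCC2)[n:7]1>>C[N-:3][N+:7]#[C:6]C1CCC1.[N:4]#[N:5]` and look at what you find on its reacting atoms: a methyl group on N3 and a cyclobutyl group on C6, while N4, N5 and N7 carry no substituent. The step drawn here, read from left to right, is a loss of dinitrogen from a 2-substituted tetrazole to a nitrile imine. What is the reactant? `C[n:3]1[n:4][n:5][c:6](C2CCC2)[n:7]1` is a five-membered ring of four nitrogens and one carbon, running N3, N4, N5, C6, N7 and back to N3, with no formal charge as drawn. Which bonds break? Two: C6-N5 and N3-N4. N4 and N5 leave the ring as one molecule, `[N:4]#[N:5]`, in which N4-N5 is drawn as a triple bond. And what remains of the ring? The open chain `C[N-:3][N+:7]#[C:6]C1CCC1`. Here N3 carries a formal negative charge and is bonded to N7, which carries a formal positive charge, and C6-N7 is drawn as a triple bond. All barriers rest on electronic energies from B3LYP-D3(BJ)/def2-SVP; no structure was relaxed in a solvent model: each such model acts on the gas-phase geometries as they are; a barrier is counted from the reactant at its lowest located minimum. The barrier of this step is 44.1 kcal/mol in the gas phase, 47.0 kcal/mol in a conductor-like polarizable continuum model of acetonitrile; the shift with the change of medium is +2.9 kcal/mol. Taking the 274 counted steps of the class together, the same change of medium shifts the barrier by +3.0 kcal/mol in the median, and by +1.0 kcal/mol to +3.6 kcal/mol in eight of ten; this step is one of the counted; it lies within that span. Where a further step of this class comes in, add 3.0 kcal/mol to its barrier in the gas phase to estimate the one in the conductor-like model of acetonitrile; that estimate has a margin of 2.0 kcal/mol (so far does the span reach from its median); the margin speaks of the shift alone and leaves open whether the continuum model is right; at 2.0 kcal/mol the margin is over half of the median's 3.0 kcal/mol: the rule says which way the barrier shifts rather than how far. On the present step 44.1 kcal/mol plus 3.0 kcal/mol comes out at 47.1 kcal/mol; the calculation in the conductor-like model of acetonitrile gives 47.0 kcal/mol, so that 0.1 kcal/mol lies between the two, inside the margin; without the 3.0 kcal/mol of the rule the gap is 2.9 kcal/mol.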